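On the board we have the substrate and the methyl radical: `C1COCCC1CNC(=O)c1[c:1](C(F)(F)F)[cH:3]c(Nc2cc(Cl)ccc2OC)nc1.[CH3:2]>>C1(CCOCC1)CNC(=O)C1=CN=C(Nc2cc(ccc2OC)Cl)[C@H:3]([C:1]1C(F)(F)F)[CH3:2]`. Let us look at the neighbours of C3. It carries one hydrogen and sits in the six-membered ring between C1 and the carbon bearing the arylamino group. C1 carries the trifluoromethyl group, and its other ring neighbour bears the amide group. The ring nitrogen is bonded to the carbon bearing the arylamino group.

Which bonds change? One bond forms, C3-C2, and it joins the methyl carbon to the ring. C3-C1 becomes a single bond, and the product as drawn has its unpaired electron on C1. The change drawn is an attack of a small carbon radical at a carbon of a six-membered aromatic ring.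

What would one expect from the structures alone? The forecaster reasoned that the methyl radical would be mildly nucleophilic and that the ring nitrogen, the trifluoromethyl group and the amide group should lower the barrier somewhat compared with plain benzene. The forecaster judged that the arylamino group would slightly oppose that effect. The forecaster reasoned that the entropy lost when two species become one should make up the main part of the free energy barrier. The forecaster expected an exothermic step with an early transition state and a long forming bond.

Now we turn to the saddle point. The computed structure shows C3-C2 of length 2.22 Å in the transition state. The guess of 2.28 Å for C3-C2 turned out 0.06 Å too long. For the ring bond, we set three values side by side: a C3-C1 distance of 1.38 Å at the start of the path, a C3-C1 distance of 1.40 Å at the transition state and a C3-C1 distance of 1.50 Å at the path's end. The product has C3-C2 of length 1.55 Å at the end of the path.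

How high does the barrier lie? For that question we need energies. The zero is the isolated molecules, in gas-phase free energy (Grimme's treatment of low modes, at 298 K and 1 atm). OrbMol v2 (a neural network potential) supplied energies and coordinates. The climb comes out as a 15.7 kcal/mol barrier. The blind guess of 15.0 kcal/mol for the barrier turned out 0.7 kcal/mol too low. And where does the step finish? The calculation assigns it a -10.3 kcal/mol reaction energy between the separate, relaxed molecules of both sides. The path began from a single initial conformer. The potential was fitted to ωB97M-V with def2-TZVPD. The energy of the separated reactants was raised by four tenths of a kcal/mol, a shift fitted to DFT on steps of this kind.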